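`[H]/N=[CH:9]\[CH:7](C)[CH:1](C)/[CH:2]=[N:3]/[H]`

A: Start with the bonds. N3-H9 forms, H9-C9 breaks, and C1-C7 breaks. That takes `[H]/N=[CH:9]\[CH:7](C)[CH:1](C)/[CH:2]=[N:3]/[H]` apart into `C[CH:7]=[C:9]=N` and `C/[CH:1]=[CH:2]\[NH2:3]`.

B: So one hydrogen moves and the carbon chain is cut in the middle. Where does H9 start?

A: On C9, the imine carbon of one arm. It ends on N3, the imine nitrogen of the other arm. C7 and C1 are the two methyl-bearing carbons between the arms.

B: And the bonds next to these?

A: C7-C9 rises to a double bond, which leaves C9 with two double bonds in `CC=C=N`. C2-C1 rises to a double bond. N3-C2 drops to a single bond, and N3 becomes the amino nitrogen of `C/C=C\N`.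

B: Count the reacting atoms for me.

A: N3, C2, C1, C7, C9, H9. At the saddle point they form a ring of six atoms.

B: Where was that saddle point located?

A: It was optimised at B3LYP-D3(BJ)/def2-SVP in the gas phase, along with the minima on both sides. The other levels are single points on those structures.

B: Then the open questions are these. How high is the barrier for cutting C1-C7 while H9 moves? How far does that number depend on the level named with it?

A: A convention before any energy: what follows is electronic energy at B3LYP-D3(BJ)/def2-SVP in the gas phase wherever nothing else is named, with each barrier counted from the minimum at the reactant end of the path.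

B: Give me the shifts, and begin with the same level minus its dispersion term.

A: For that one, set against B3LYP-D3(BJ)/def2-SVP, B3LYP/def2-SVP//B3LYP-D3(BJ)/def2-SVP moves the barrier, counted from the minimum at the reactant end of the path, by 1.0 kcal/mol, which counts as about the same, both in electronic energy in the gas phase.

B: And the remaining level, with its own basis set?

A: There, set against B3LYP-D3(BJ)/def2-SVP, M06-2X/def2-TZVP//B3LYP-D3(BJ)/def2-SVP raises the barrier, counted from the minimum at the reactant end of the path, by 7.1 kcal/mol, both in electronic energy in the gas phase.

B: Now the barriers themselves, in that order.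

A: On the geometry's own level the saddle point stands at a barrier of 64.8 kcal/mol in electronic energy above the minimum at the reactant end of the path at B3LYP-D3(BJ)/def2-SVP in the gas phase.

B: Next.

A: The first single point yields a barrier of 65.8 kcal/mol in electronic energy above the minimum at the reactant end of the path at B3LYP/def2-SVP//B3LYP-D3(BJ)/def2-SVP in the gas phase.

B: And the third?

A: The calculation finds a barrier of 71.9 kcal/mol in electronic energy above the minimum at the reactant end of the path at M06-2X/def2-TZVP//B3LYP-D3(BJ)/def2-SVP in the gas phase.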